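The step is drawn as `C=[C:3](C)[C:8]#N.C[NH:1]C>>C[N:1](C)[C:8]#N.C=[CH:3]C`, with a cyano group and a methyl group on C3 and two methyl groups on N1. A carbon-hydrogen bond forms, a carbon-nitrogen bond forms, a carbon-carbon bond breaks and a hydrogen-nitrogen bond breaks: this pattern the step shares with the other members of its class, steps that start from two molecules, all from a public data set, all recomputed alike. For the class it counts which bonds change and which of them share an atom, nothing else in the molecules; no member has more than 10 non-hydrogen atoms.

What is each molecule? `C=[C:3](C)[C:8]#N` is an alkene nitrile: C3 carries a double bond to a methylene end, and its single bond to C8 joins it to the cyano carbon, which has a triple bond to nitrogen. `C[NH:1]C` is dimethylamine, a secondary amine whose nitrogen N1 bears H1 as its one hydrogen.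

Which bonds change? The N1-H1 bond breaks and the C3-C8 bond breaks; the H1-C3 bond forms and the N1-C8 bond forms.

What do the reacting atoms make at the saddle point? There N1, H1, C3 and C8 form a ring of four atoms, with H1 between N1 and C3, and C8 between C3 and N1.

What is new in the products? In `C[N:1](C)[C:8]#N` the cyano group stands on N1, next to its two methyl groups. In `C=[CH:3]C`, propene, C3 bears the former H1 where the cyano group stood.

On geometries from B3LYP-D3(BJ)/def2-SVP throughout: electronic energies in the gas phase, with barriers from the separated molecules. From M06-2X/def2-TZVP to ωB97M-V/def2-TZVP this step's barrier goes from 84.4 kcal/mol to 85.0 kcal/mol: by +0.6 kcal/mol. The 90 steps of its class computed alike show +0.6 kcal/mol in the median for that change, eight of ten between +0.1 kcal/mol and +1.1 kcal/mol: this step lies inside that span. For a next step computed alike expect the barrier at ωB97M-V/def2-TZVP within 0.5 kcal/mol of its barrier at M06-2X/def2-TZVP plus the class's median: the sum lay that near in eight of ten or more of the steps counted. This step's own barriers, 84.4 kcal/mol at M06-2X/def2-TZVP and 85.0 kcal/mol at ωB97M-V/def2-TZVP, differ by 0.6 kcal/mol; once the median is added the distance is 0.0 kcal/mol (the sum: 85.0 kcal/mol): within the allowance. This step is one of the 90 steps counted.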